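`Br[C:8]#[N+:6][O-:4].CC(=O)C1=CC(=O)[CH:1]=[CH:7]C1=O`

Five atoms make up the ring in which the bonds change: O4, N6 and C8 of `[O-:4][N+:6]#[C:8]Br`, and C1 and C7 of `CC(=O)C1=CC(=O)[CH:1]=[CH:7]C1=O`. In the first molecule the three atoms lie in a chain, with bromine on C8, a formal positive charge on N6 and a formal negative charge on O4. In the second molecule C1 and C7 are the two hydrogen-bearing carbons of one ring double bond, each of them next to a ring carbonyl group; the other ring double bond carries the acetyl group and takes no part. The labelled equation is `Br[C:8]#[N+:6][O-:4].CC(=O)C1=CC(=O)[CH:1]=[CH:7]C1=O>>CC(=O)C1=CC(=O)[C@@H:1]2[O:4][N:6]=[C:8](Br)[C@@H:7]2C1=O`. The C8-C7 bond forms and the O4-C1 bond forms, so a five-membered ring is fused onto the six-membered one. C8-N6 drops to a double bond and C7-C1 drops to a single bond.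

How high is the saddle point of this step? The reply depends on what is counted, and from where. The convention used below is this: barriers are counted from the separated molecules; unless something else is named they are given in electronic energy, in the gas phase, at ωB97M-V/def2-TZVP//B3LYP-D3(BJ)/def2-SVP. In that convention the calculation gives a 6.8 kcal/mol barrier in electronic energy above the separated molecules at ωB97M-V/def2-TZVP//B3LYP-D3(BJ)/def2-SVP in the gas phase.

From which starting point is the climb counted? The two molecules form a complex ahead of the saddle point, and this complex is a second zero. The same saddle point then stands as a 12.9 kcal/mol barrier in electronic energy above the complex of the two partners at ωB97M-V/def2-TZVP//B3LYP-D3(BJ)/def2-SVP in the gas phase.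

What do other levels give for the same geometries? Side by side, the barrier in electronic energy above the separated molecules in the gas phase, always with the saddle point and the minima on both sides as optimised at B3LYP-D3(BJ)/def2-SVP, comes to 1.9 kcal/mol at B3LYP-D3(BJ)/def2-SVP, -0.2 kcal/mol at B3LYP-D3(BJ)/6-31G(d), 10.5 kcal/mol at M06-2X/def2-TZVP, 9.7 kcal/mol at ωB97X-D/def2-TZVP and 6.8 kcal/mol at ωB97M-V/def2-TZVP. Against the level of the geometry itself, set against B3LYP-D3(BJ)/def2-SVP, B3LYP-D3(BJ)/6-31G(d)//B3LYP-D3(BJ)/def2-SVP lowers the barrier, counted from the separated molecules, by 2.0 kcal/mol, both in electronic energy in the gas phase. For the next functional, set against B3LYP-D3(BJ)/def2-SVP, M06-2X/def2-TZVP//B3LYP-D3(BJ)/def2-SVP raises the barrier, counted from the separated molecules, by 8.6 kcal/mol, both in electronic energy in the gas phase. For the third, set against B3LYP-D3(BJ)/def2-SVP, ωB97X-D/def2-TZVP//B3LYP-D3(BJ)/def2-SVP raises the barrier, counted from the separated molecules, by 7.8 kcal/mol, both in electronic energy in the gas phase.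

What does a continuum around the molecules change? For one model of the nitrile solvent, going from the gas phase to a conductor-like polarizable continuum model of acetonitrile at B3LYP-D3(BJ)/def2-SVP, in electronic energy, moves the barrier, counted from the separated molecules, by 0.9 kcal/mol, which counts as about the same. With the other model of that solvent, going from the gas phase to the SMD (solvation model based on density) continuum model of acetonitrile at B3LYP-D3(BJ)/def2-SVP, in electronic energy, moves the barrier, counted from the separated molecules, by 0.7 kcal/mol, which counts as about the same. For the arene solvent, going from the gas phase to a conductor-like polarizable continuum model of toluene at B3LYP-D3(BJ)/def2-SVP, in electronic energy, moves the barrier, counted from the separated molecules, by 0.5 kcal/mol, which counts as about the same. In its second model, going from the gas phase to the SMD (solvation model based on density) continuum model of toluene at B3LYP-D3(BJ)/def2-SVP, in electronic energy, raises the barrier, counted from the separated molecules, by 1.2 kcal/mol.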